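`CNC(=O)[CH2:1][CH2:5][O:7][C:9](SC)=[S:2]`

Let us start with what is on the board. C1 carries the N-methyl amide group and H1, and it is bonded to C5. C5 is a methylene carbon bearing O7, and O7 leads to C9, which holds the methylthio group and the thione sulfur S2. The reaction as drawn is `CNC(=O)[CH2:1][CH2:5][O:7][C:9](SC)=[S:2]>>CNC(=O)[CH:1]=[CH2:5].CS[C:9](=[O:7])[SH:2]`. In the same step H1-S2 forms, H1-C1 breaks and C5-O7 breaks. C1-C5 rises to a double bond, O7-C9 rises to a double bond, and C9-S2 drops to a single bond. At the transition state the reacting atoms form a ring of six atoms.

The step drawn here, read from left to right, is a Chugaev elimination.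

The forecaster reasoned that the amide carbonyl beside C1 would make H1 more acidic, so that it would pass to S2 more readily. The forecaster expected the new double bond to be stabilised by conjugation with that carbonyl. The forecaster concluded that both effects should bring the barrier under that of a plain alkyl case. The forecaster argued that a strong carbon-oxygen double bond in place of a weak carbon-sulfur double bond would pay back much of the cost of the broken single bonds. It expected the step to cost energy overall, and it reasoned that the conjugated alkene would keep the cost down.

Now we want a number, and first we fix what it means: unless something else is named, an energy here is an electronic energy at ωB97M-V/def2-TZVP on geometries from B3LYP-D3(BJ)/def2-SVP in the gas phase, and a barrier is counted from the reactant at its lowest located minimum. For the saddle point of our six-membered ring, the calculation reaches a barrier of 43.0 kcal/mol in electronic energy above the reactant at its lowest located minimum at ωB97M-V/def2-TZVP//B3LYP-D3(BJ)/def2-SVP in the gas phase. The blind forecast of 35.0 kcal/mol for the barrier in electronic energy above the reactant at its lowest located minimum at ωB97M-V/def2-TZVP//B3LYP-D3(BJ)/def2-SVP in the gas phase lies 8.0 kcal/mol under the calculated value.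

Let us walk through the kinds of energy, starting from that bare electronic value. Zero-point energy is the vibrational energy that a molecule retains in its lowest vibrational state. With that term included, we arrive at a barrier of 37.6 kcal/mol in electronic energy with zero-point energy above the reactant at its lowest located minimum at ωB97M-V/def2-TZVP//B3LYP-D3(BJ)/def2-SVP in the gas phase. Next on the board goes a barrier of 37.8 kcal/mol in enthalpy above the reactant at its lowest located minimum at ωB97M-V/def2-TZVP//B3LYP-D3(BJ)/def2-SVP in the gas phase. The harmonic treatment then gives a barrier of 36.5 kcal/mol in free energy (harmonic, 1 atm) above the reactant at its lowest located minimum at ωB97M-V/def2-TZVP//B3LYP-D3(BJ)/def2-SVP in the gas phase. Treating the low modes separately, we write a barrier of 37.0 kcal/mol in free energy (low modes after Grimme, 1 atm) above the reactant at its lowest located minimum at ωB97M-V/def2-TZVP//B3LYP-D3(BJ)/def2-SVP in the gas phase. Under the other standard state we have a barrier of 36.5 kcal/mol in free energy (harmonic, 1 M) above the reactant at its lowest located minimum at ωB97M-V/def2-TZVP//B3LYP-D3(BJ)/def2-SVP in the gas phase and a barrier of 37.0 kcal/mol in free energy (low modes after Grimme, 1 M) above the reactant at its lowest located minimum at ωB97M-V/def2-TZVP//B3LYP-D3(BJ)/def2-SVP in the gas phase.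

Now we go back to the electronic energy and vary the method. Keeping the structures of the saddle point and of the minima on both sides as B3LYP-D3(BJ)/def2-SVP gave them, the barrier in electronic energy above the reactant at its lowest located minimum in the gas phase is 38.2 kcal/mol at B3LYP-D3(BJ)/def2-SVP, 44.6 kcal/mol at M06-2X/6-311+G(d,p), 45.1 kcal/mol at M06-2X/def2-TZVP, 43.3 kcal/mol at ωB97X-D/def2-SVP and 43.0 kcal/mol at ωB97M-V/def2-TZVP. Taking the methods one at a time, going from B3LYP-D3(BJ)/def2-SVP to M06-2X/6-311+G(d,p)//B3LYP-D3(BJ)/def2-SVP, in electronic energy in the gas phase, raises the barrier, counted from the reactant at its lowest located minimum, by 6.4 kcal/mol. With the second basis for that functional, going from B3LYP-D3(BJ)/def2-SVP to M06-2X/def2-TZVP//B3LYP-D3(BJ)/def2-SVP, in electronic energy in the gas phase, raises the barrier, counted from the reactant at its lowest located minimum, by 6.9 kcal/mol. For the remaining functional, going from B3LYP-D3(BJ)/def2-SVP to ωB97X-D/def2-SVP//B3LYP-D3(BJ)/def2-SVP, in electronic energy in the gas phase, raises the barrier, counted from the reactant at its lowest located minimum, by 5.1 kcal/mol.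

Where does the step lead? The path closes on a 7.4 kcal/mol reaction energy in electronic energy between the minima at the two ends of the path at ωB97M-V/def2-TZVP//B3LYP-D3(BJ)/def2-SVP in the gas phase. The geometry's own method gives a 6.5 kcal/mol reaction energy in electronic energy between the minima at the two ends of the path at B3LYP-D3(BJ)/def2-SVP in the gas phase. The two products, once apart, give a 13.9 kcal/mol reaction energy in electronic energy between the separate, relaxed molecules of the two sides at ωB97M-V/def2-TZVP//B3LYP-D3(BJ)/def2-SVP in the gas phase. The blind forecast of 6.0 kcal/mol for the reaction energy in electronic energy between the separate, relaxed molecules of the two sides at ωB97M-V/def2-TZVP//B3LYP-D3(BJ)/def2-SVP in the gas phase lies 7.9 kcal/mol under the calculated value.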